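`c1(c[c:3]([C:4]([N:1]2[CH2:7][CH2:5][O:6][C@@H:8]([CH2:2]2)[CH3:9])=O)cc(c1O)C(C)C)C(C)C`

I begin with the rings. There is a benzene ring and a morpholine ring, and a carbonyl joins them. C3 of the benzene ring bonds to C4, and C4 bonds to the ring nitrogen N1. Here is the molecule.

`c1(c[c:3]([C:4]([N:1]2[CH2:7][CH2:5][O:6][C@@H:8]([CH2:2]2)[CH3:9])=O)cc(c1O)C(C)C)C(C)C`

Isopropyl groups flank a hydroxyl group on the far side of the benzene ring. I follow the morpholine ring atom by atom. C8 bonds to C2 and O6, and it carries the methyl carbon C9. The moving part is C7-C5-O6-C8-C2-N1, every atom of that ring.

What happens here is a morpholine ring leaving its chair. C9 on C8 is axial in the starting chair. The energies and coordinates are those of OrbMol v2, which is a neural network potential.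

The forecaster saw the drawing and began with the axial C9 on C8, judging that the start already carried some strain. That strain seemed modest, for C9 sat beside O6, whose lone pairs took the place of a hydrogen neighbour, while N1 on the other side was almost planar and held no axial group, leaving one axial hydrogen on C5 as the main contact. Leaving the chair demanded eclipsing around the ring bonds, yet torsions about the carbon-oxygen bonds cost little and the amide nitrogen already flattened the ring near N1, and the forecaster therefore placed the barrier somewhat below that of cyclohexane. The top was pictured as a half-chair-like form with the C2-C8-O6-C5 segment approaching eclipse. In the twist-boat at the end, C9 was thought to relax into a pseudo-equatorial position and lose its axial contact, which put the end point below a plain ring's twist form. The aryl carbonyl group, far from C8 and still conjugated with N1, was cast as a spectator, and the remote isopropyl and hydroxyl groups were given no role.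

Now I turn to the calculation. The potential was trained to match ωB97M-V/def2-TZVPD. I settle the energy scale next. The measure is gas-phase electronic energy, from the first minimum. The path demands a climb of 8.6 kcal/mol to the saddle point. A single initial conformer stands behind the barrier. The forecast of 8.5 kcal/mol for the barrier lay 0.1 kcal/mol too low. Counted from the start, the final form is 3.4 kcal/mol higher. The guess of 4.5 kcal/mol for end minus start was 1.1 kcal/mol too high. I also note a return barrier of 5.2 kcal/mol.

What are the end points? A chair stands at the start and a boat-like form at the end. How does the ring travel? The total pucker of the ring moves from 0.55 Å through 0.56 Å at the top of the barrier to 0.71 Å. What does N1 do? The total of the bond angles around N1 reads 359° at the top of the barrier, against about 355° in the chair and about 355° in the boat-like form. And the bond from C4 to N1? The tilt about C4-N1, counted from flat, measures about 5° at the top of the barrier.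

Back to C9 and its chair. A chair with an axial group need not be the lower of the ring's two chairs. The opposite chair lies beyond this step and was not computed.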